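Student: How high is the barrier when dihydrogen adds over one carbon-nitrogen double bond of `C=C(C)[N:2]=[C:5]=N`, and what does the saddle point look like?

Let me begin with a forecaster who saw only the drawn structures and no number. Its first thought was that the step would be costly. The forecaster reasoned that the hydrogen molecule has to be polarised and torn apart with hardly any help. It argued that a small ring of reacting atoms should give poor orbital overlap. The forecaster thought that the polarity of the cumulated unit might ease this somewhat, with C5 expected to take a hydride-like hydrogen and N2 expected to take a proton-like one. It assumed that the isopropenyl group on N2 would change the barrier hardly at all. On the look of the transition state, the forecaster reasoned that the heat released should pull it toward the reactant side. It also argued that Ha-Hb would have to be substantially broken before the new bonds could be strong, and so the forecaster judged the transition state to be central. From the same thinking, Ha-Hb was expected to be clearly stretched there, and C5-Hb was expected to stand well beyond its final length.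

Now read the structures yourself. The whole step is `C=C(C)[N:2]=[C:5]=N.[H][H]>>[H]/N=[CH:5]/[NH:2]C(=C)C`. In the reactants, Ha and Hb are bonded to each other, and N2 carries the isopropenyl group and is doubly bonded to C5. In the product `[H]/N=[CH:5]/[NH:2]C(=C)C`, Hb sits on C5 and Ha sits on N2. Two bonds form, C5-Hb and N2-Ha, and one breaks, Ha-Hb. N2-C5 drops to a single bond. At the transition state the reacting atoms form a ring of four atoms, namely N2, C5, Hb and Ha.

The energies are electronic energies at B3LYP-D3/TZVP in the gas phase, each side as the set optimised it, each molecule on its own: the energies and the saddle point come from the RGD1 data set, which assigned the saddle point to this reaction with a trained classifier and reports no path followed from it at a DFT level. Ours are the bond orders (Wiberg, IAO basis) and the IAO charges, at B3LYP-D3(BJ)/def2-SVP on the set's geometries.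

Take the geometry of that ring bond by bond. For the bond to carbon, the optimised saddle point has C5-Hb measuring 1.53 Å at the transition state; the forecast of 1.50 Å for C5-Hb is 0.03 Å shorter than the calculated value and counts as a hit. Between the two hydrogen atoms the same structure shows Ha-Hb measuring 1.00 Å. On this distance, the forecast of 1.05 Å for Ha-Hb is 0.05 Å longer than the calculated value and counts as a hit. The remaining new contact of the ring appears as N2-Ha measuring 1.38 Å.

Bond orders tell how much of each change is in place in this one picture. For the two new bonds, the bond order of C5-Hb at the transition state, 0.36, and that of N2-Ha, 0.35, are about the same. The bond that breaks has a bond order of 0.35 for Ha-Hb at the transition state, and beside it stands a bond order of 1.44 for N2-C5. Expressed as shares, C5-Hb stands at 40% of its change in bond order, and N2-Ha stands at 38% of its change in bond order. For the hydrogen molecule itself, Ha-Hb stands at 65% of its change in bond order. On average the three forming and breaking bonds stand at 48% of their change in bond order. As to where the saddle point stands between the two sides, the blind forecast that the transition state would be central holds: the saddle point is central.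

That leaves your question about the energies. Between reactants and product the calculation finds a reaction energy that comes to -27.9 kcal/mol. For the back reaction it yields a reverse barrier of 90.8 kcal/mol above the product. In the forward direction the climb comes out as a barrier of 62.9 kcal/mol above the separate reactants. The blind forecast of 55.0 kcal/mol for the barrier lies 7.9 kcal/mol under the calculated value.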